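What could the forecaster see, and what not? It saw the open chain `C=[C:9](C/[CH:3]=[C:4](\N)O)[NH2:6]`, the ring product `C=[C:9]1C[C@H:3]1[C:4](N)(O)[NH2:6]`, and the list of bonds that change. It saw no energy, no distance and no bond order.

The drawn structures say this much. C9 bears a terminal methylene group and the amino nitrogen N6. One methylene group links C9 to C3, and C3 is doubly bonded to C4, which carries an amino and a hydroxyl group. In the step C9-C3 forms, so a three-membered ring closes. C4-N6 forms and C9-N6 breaks, so the amino group moves from one carbon to the other. C4-C3 drops to a single bond. The reacting atoms C9, C3, C4 and N6 make a ring of four atoms at the saddle point.

The forecaster reasoned that the small ring, the loss of conjugation in both alkene units and the new saturated centre at C4 should place the product above the reactant in energy. From this it expected a late transition state. The forecaster thought that the two heteroatom groups on C4 would make that carbon a poor target for the incoming nitrogen, so that the new bond to nitrogen should already be fairly developed at the saddle point. For the ring closure the forecaster reasoned from the distances it thought usual for three-membered rings, and it expected the late position to fix the value within that range. The barrier should be very large, the forecaster argued, because a carbon-nitrogen bond is cut, conjugation is given up in two places and the ring closes in a single motion.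

What has to be known now? The geometry of the saddle point comes before anything else. For the ring-closing contact the optimised structure has a C9-C3 distance of 1.75 Å at the transition state, against a C9-C3 distance of 1.47 Å at the product end of the path. The blind forecast of 2.05 Å for C9-C3 at the transition state was 0.30 Å too long. How close has the nitrogen come to its new carbon? The same structure shows a C4-N6 distance of 1.59 Å, and the path ends with a C4-N6 distance of 1.45 Å at the product end of the path. On this contact, the blind forecast of 1.92 Å for C4-N6 at the transition state was 0.33 Å too long. And the bond that has to go? It starts from a C9-N6 distance of 1.38 Å at the reactant end of the path and stands at a C9-N6 distance of 1.67 Å at the transition state.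

Distances alone leave open how far each bond has changed. A convention is needed here: bond orders are Wiberg bond orders in the IAO basis and charges are IAO charges, at B3LYP-D3(BJ)/def2-SVP. By that count, C9-C3 has covered 64% of the way to its product bond order at the transition state, and C4-N6 has covered 77% of the way to its product bond order. For the departing bond, C9-N6 has covered 43% of the way to its product bond order. On average the three forming and breaking bonds stand at 62% of their change in bond order. Where does the saddle point then lie on the path? The blind forecast that the transition state would be late holds: the transition state is late.

What does the product cost? The terms have to be set: unless something else is named, an energy here is an electronic energy at ωB97M-V/def2-TZVP on geometries from B3LYP-D3(BJ)/def2-SVP in the gas phase, and a barrier is counted from the minimum at the reactant end of the path. The calculation finds a reaction energy in electronic energy between the minima at the two ends of the path at ωB97M-V/def2-TZVP//B3LYP-D3(BJ)/def2-SVP in the gas phase that comes to 19.1 kcal/mol.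

How high is the climb, and does the answer hang on the functional? In the calculation, the barrier in electronic energy above the minimum at the reactant end of the path in the gas phase, always with the saddle point and the minima on both sides as optimised at B3LYP-D3(BJ)/def2-SVP, comes to 81.9 kcal/mol at B3LYP-D3(BJ)/def2-SVP, 80.2 kcal/mol at M06-2X/def2-TZVP and 79.3 kcal/mol at ωB97M-V/def2-TZVP. For the height of the climb, the blind forecast of 55.0 kcal/mol for the barrier in electronic energy above the minimum at the reactant end of the path at ωB97M-V/def2-TZVP//B3LYP-D3(BJ)/def2-SVP in the gas phase was 24.3 kcal/mol too low.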